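What can be read off the drawings before any energy is asked for? The diene `[CH2:8]=[CH:2]/[CH:6]=[CH:5]/Cl` carries chlorine on C5, and its other end, C8, is a plain methylene. The dienophile `[CH2:7]=[CH:3]C(=O)C(F)(F)F` bears the trifluoromethyl ketone group on C3, while C7 is a methylene end. Two bonds form, C8-C3 and C5-C7, and the product `O=C([C@@H:3]1[CH2:8][CH:2]=[CH:6][C@H:5](Cl)[CH2:7]1)C(F)(F)F` contains a ring of six carbons. C2-C6 rises to a double bond. C8-C2, C6-C5 and C3-C7 each drop to a single bond. At the transition state the reacting atoms form a ring of six atoms, in the endo shape, with the ketone's carbonyl group s-cis to the C3-C7 double bond.

How high should the climb be, judged from the structures alone? The forecaster reasoned that the unsubstituted cycloaddition would set the scale. It thought that the trifluoromethyl ketone group should bring the barrier down noticeably, while the chlorine was expected to help only mildly. For the reaction energy, the forecaster argued that turning two pi bonds into two sigma bonds should release much energy, and it expected the conjugation given up in both partners to trim that release slightly.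

Which number is meant by the barrier has to be fixed before one is quoted: unless something else is named, an energy here is an electronic energy at ωB97M-V/def2-TZVP on geometries from B3LYP-D3(BJ)/def2-SVP in the gas phase, and a barrier is counted from the separated molecules. With that settled, the saddle point stands at a 13.8 kcal/mol barrier in electronic energy above the separated molecules at ωB97M-V/def2-TZVP//B3LYP-D3(BJ)/def2-SVP in the gas phase. On the climb, the blind forecast of 15.0 kcal/mol for the barrier in electronic energy above the separated molecules at ωB97M-V/def2-TZVP//B3LYP-D3(BJ)/def2-SVP in the gas phase came out 1.2 kcal/mol too high, which counts as a hit. The blind forecast of -37.0 kcal/mol for the reaction energy in electronic energy between the separate, relaxed molecules of the two sides at ωB97M-V/def2-TZVP//B3LYP-D3(BJ)/def2-SVP in the gas phase came out 9.5 kcal/mol too high.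

What does the vibrational ground state add? Here going from electronic energy to electronic energy with zero-point energy at B3LYP-D3(BJ)/def2-SVP in the gas phase raises the barrier, counted from the separated molecules, by 2.0 kcal/mol. The enthalpy of activation is the difference in enthalpy between the transition state and the reactants, that is, the electronic energy with zero-point and thermal terms included. For that quantity, going from electronic energy to enthalpy at B3LYP-D3(BJ)/def2-SVP in the gas phase moves the barrier, counted from the separated molecules, by 1.0 kcal/mol, which counts as about the same.

What happens once free energy is asked for? The calculation answers that going from electronic energy to free energy (harmonic, 1 atm) at B3LYP-D3(BJ)/def2-SVP in the gas phase raises the barrier, counted from the separated molecules, by 15.8 kcal/mol. Does the handling of the low modes matter? With it changed, the result is a 30.2 kcal/mol barrier in free energy (low modes after Grimme, 1 atm) above the separated molecules at ωB97M-V/def2-TZVP//B3LYP-D3(BJ)/def2-SVP in the gas phase. Which standard state is meant remains to be chosen, and with the other one the same saddle point shows a 27.7 kcal/mol barrier in free energy (harmonic, 1 M) above the separated molecules at ωB97M-V/def2-TZVP//B3LYP-D3(BJ)/def2-SVP in the gas phase.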